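`C=[N:2][OH:5].C[CH:8](O)[OH:9]`

Let us draw the ring in which everything changes: six atoms, N2, O5, H9, O9, C8 and H8, and from H8 back to N2. One partner is `C=[N:2][OH:5]`, where N2 carries a double bond to a methylene carbon and a single bond to the hydroxyl oxygen O5. The other is `C[CH:8](O)[OH:9]`, where C8 bears a methyl group, two hydroxyl groups and the hydrogen H8; one of those hydroxyl groups is O9 with H9 on it.

Now we compare the reactants with the products `C[C:8](=[O:9])O`, `[OH2:5]` and `C=[NH:2]`. Two bonds are new: H8-N2 forms and H9-O5 forms. Three are given up: C8-H8 breaks, O9-H9 breaks and O5-N2 breaks. What remains of the ring, C8-O9, rises to a double bond. So C8 hands a hydrogen to nitrogen, O9 hands a hydrogen to O5, and O5 leaves N2 as part of a water molecule.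

That leaves us with questions. How stretched is each bond at the saddle point? Which of the two hydrogen transfers has come further there? And how does the nitrogen-oxygen bond compare with the hydrogen on O9?

For the geometry, the calculation gives H8-N2 at 1.36 Å and H9-O5 at 1.48 Å and C8-H8 at 1.25 Å and O9-H9 at 1.04 Å and O5-N2 at 2.02 Å at the transition state.

To turn lengths into shares of change we need a measure, and here bond orders are Wiberg bond orders in the IAO basis and charges are IAO charges, at B3LYP-D3(BJ)/def2-SVP on the data set's geometries. On the hydrogen that leaves carbon: C8-H8 has made 44% of its change in bond order at the transition state, and H8-N2 has made 44% of its change in bond order. On the hydrogen that leaves oxygen: O9-H9 has made 28% of its change in bond order, and H9-O5 has made 28% of its change in bond order. Setting the two transfers side by side, C8-H8 is further along than O9-H9 at the transition state, and at the transition state, H9-O5 is less advanced than H8-N2. For the bond between the two heteroatoms, O5-N2 has made 55% of its change in bond order at the transition state, and at the transition state, O5-N2 is further along than O9-H9.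

What does C8-O9 show in the same picture? The calculation gives a C8-O9 bond order of 1.10 at the transition state. Where does charge sit on the two ends of the departing hydroxyl bond? We find -0.64 e on O5 and -0.12 e on N2.

Which side does the saddle point look like overall? By the calculation, on average the several forming and breaking bonds stand at 40% of their change in bond order, and this is an early transition state.

Now the energies, and a word on the convention: the level is B3LYP-D3/TZVP in the gas phase and the energies are given in electronic energy, unless something else is named; a barrier is counted from the separate reactants, each as the data set optimised it on its own. The RGD1 data set gives the energies, at B3LYP-D3/TZVP; ours, on the set's geometries, are the bond orders and charges, at B3LYP-D3(BJ)/def2-SVP; the set assigned the saddle point to this reaction with a trained classifier, and it reports no path followed from it at a DFT level. How high is the climb for these two molecules? The calculation gives a barrier of 53.0 kcal/mol in electronic energy at B3LYP-D3/TZVP in the gas phase (above the separate reactants, each as the data set optimised it on its own). How do the two sides compare? It gives a -34.0 kcal/mol reaction energy in electronic energy at B3LYP-D3/TZVP in the gas phase (between the molecules of the two sides, each as the data set optimised it on its own). For the way back, from three molecules to two, it gives a reverse barrier of 87.0 kcal/mol in electronic energy at B3LYP-D3/TZVP in the gas phase (above the separate products, each as the data set optimised it on its own).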